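`C[Si](C)(C)C[N:9]=[N+:3]=[N-:8].C[C:1]#[C:2]Br>>C[Si](C)(C)C[n:9]1[n:3][n:8][c:2](Br)[c:1]1C`

`CC(C)(C)[N:9]=[N+:3]=[N-:8].C[C:1]#[C:2]Br>>CC(C)(C)[n:9]1[n:3][n:8][c:2](Br)[c:1]1C`

As drawn, from left to right, either reaction is a 1,3-dipolar cycloaddition of an azide to an alkyne.

The (trimethylsilyl)methyl member and the tert-butyl member share their alkyne and the azide unit that meets it. In the alkyne, C1 carries a methyl group and C2 a bromine atom, with a triple bond between them. In the azide, a chain of three nitrogen atoms runs N9, N3, N8: N9 carries the substituent, N3 is the central atom with a formal positive charge, and N8 is the terminal atom with a formal negative charge. In both reactions two new bonds form, N9-C1 and N8-C2, and they close a ring; no bond breaks as drawn. N9-N3, N3-N8 and C1-C2 stay in the product as ring bonds. The one group that differs sits on N9, an atom that gains a bond. In the (trimethylsilyl)methyl member, a methylene carbon joins N9 and bears a silicon atom with three methyl groups; in the tert-butyl member, a carbon with three methyl groups joins N9. Each product is a triazole, a five-membered ring of three nitrogen atoms and two carbon atoms. In it the substituent stands on N9, the methyl group on the neighbouring C1, and the bromine atom on C2, which is bonded to N8.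

Two barriers that lie 1.0 kcal/mol or less apart count as too close to call; the numbers compared are electronic energies in the gas phase; both members' barriers are counted from the separated molecules; the geometries come from B3LYP-D3(BJ)/def2-SVP for both levels.

At B3LYP/def2-SVP the barrier is 23.5 kcal/mol for the (trimethylsilyl)methyl member and 24.8 kcal/mol for the tert-butyl member, a gap of 1.3 kcal/mol with the (trimethylsilyl)methyl member as the lower.

The (trimethylsilyl)methyl member's barrier stands at 15.2 kcal/mol and the tert-butyl member's at 17.6 kcal/mol at B3LYP-D3(BJ)/def2-SVP: the (trimethylsilyl)methyl member has the lower barrier, by 2.4 kcal/mol.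

The barriers move by -8.3 kcal/mol for the (trimethylsilyl)methyl member and by -7.2 kcal/mol for the tert-butyl member between B3LYP/def2-SVP and B3LYP-D3(BJ)/def2-SVP; the gap, the tert-butyl member's barrier less the (trimethylsilyl)methyl member's, goes from +1.3 kcal/mol to +2.4 kcal/mol: a move of 1.1 kcal/mol.

With 420 pairs of 327 reactions of this class counted, barriers move by 6.4 kcal/mol in the median, gaps by 0.6 kcal/mol, each taken without its sign; in eight of ten pairs the gap moves by 1.4 kcal/mol at most; of the 213 pairs whose gap is called at B3LYP/def2-SVP, the order at B3LYP-D3(BJ)/def2-SVP is the same in 163, the reverse in 7 and too close to call in 43; the count takes in this pair too.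

Should a further pair of this class come up, the gap at B3LYP-D3(BJ)/def2-SVP is estimated as the gap at B3LYP/def2-SVP, plus or minus 1.4 kcal/mol in eight cases of ten; a barrier by itself moves by 6.4 kcal/mol in the median, at least twice as far as a gap (0.6 kcal/mol); how true either level is lies outside these numbers.

For this pair the gap's move is 1.1 kcal/mol: within the 1.4 kcal/mol that covers eight cases of ten; the pair's order holds: the (trimethylsilyl)methyl member has the lower barrier at B3LYP/def2-SVP and at B3LYP-D3(BJ)/def2-SVP.

How often such an estimate holds was counted on some computed cases of the class; for further cases it may hold less often.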